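The structures of `CC(=O)c1ccc([SiH2:7][CH2:3]/[CH:4]=[CH:8]/C)cc1>>CC(=O)c1ccc([SiH2:7][C@@H:8](C)[CH:4]=[CH2:3])cc1` show which groups stand at the reacting atoms. Si7 carries two hydrogens and a benzene ring, and that ring bears an acetyl group para to silicon. The fourth bond of Si7 goes to C3, a methylene carbon. C3 is joined to C4, and C4 is joined to C8 by a double bond, drawn trans. C8 bears one hydrogen and a methyl group. The reactant is thus a butenyl silane, with silicon on the chain end remote from the methyl group.

The product holds the same atoms, so the two drawn species are isomers, and only one molecule appears on each side of the arrow. The aryl ring, its acetyl group, the two hydrogens on silicon and the methyl group stand unchanged in both structures. What differs is the attachment of silicon along the three-carbon unit C3, C4, C8. In the product Si7 is bonded to C8, which carries silicon, hydrogen, the methyl group and C4. These are four different groups, so C8 is a stereocentre, drawn with one definite configuration, and the reactant has no stereocentre at all. C3 is now the terminal methylene of a vinyl group. Silicon has passed from one end of the allyl unit to the other, and the double bond has shifted along that unit in the opposite sense. How high does the saddle point between these two structures stand?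

Energies are electronic, at B3LYP-D3(BJ)/def2-SVP; the barrier is counted from the minimum at the reactant end of the path; each number in a solvent rests on single points at the gas-phase geometries and is set against the gas phase; 0.5 kcal/mol or less counts as about the same. For the passage of Si7 from C3 to C8, the calculation gives a barrier of 48.3 kcal/mol in the gas phase. In the conductor-like model acetonitrile lowers the barrier by 0.4 kcal/mol and toluene lowers it by 0.2 kcal/mol: both count as about the same as in the gas phase. The acetyl group stands on the ring para to Si7, outside the atoms whose bonds change. In SMD acetonitrile lowers the barrier by 0.2 kcal/mol and toluene raises it by 0.1 kcal/mol: both count as about the same as in the gas phase. Which of the two continuum models is used, the conductor-like one or SMD, moves the barrier by no more than 0.5 kcal/mol for either solvent. The charges are IAO charges. The labelled atoms are the silicon atom Si7 and the three carbons C3, C4 and C8 of the butenyl chain; at them Si7-C8 forms, Si7-C3 breaks, C3-C4 rises to a double bond and C4-C8 drops to a single bond. At the transition state the labelled atoms bear 0.16 e more charge, signs aside, than at the reactant end of the path. Of every 100 steps computed alike whose labelled atoms bear over 0.10 e more charge, signs aside, at the transition state, acetonitrile in the conductor-like model lowers the barrier in 62, leaves it about the same in 21 and raises it in 17: this step is one of the 21 with about the same barrier; in SMD acetonitrile leaves this step's barrier about the same.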